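What does this molecule do in this step, bond by bond, and how high is its barrier?

Let us read the groups off the drawing: `C[S@:8](=[O:7])[CH2:4][CH2:1]C(F)(F)C(F)(F)F>>C[S:8][OH:7].FC(F)(F)C(F)(F)[CH:1]=[CH2:4]`. As drawn, from left to right, this step is a sulfoxide syn elimination.

There is one molecule on the left, so start at its sulfur. S8 carries a methyl group, the oxygen O7 and the methylene carbon C4, and the drawing gives S8 a defined configuration. O7 is drawn doubly bonded to S8 and bears nothing else. C4 bears two hydrogens, and its two remaining bonds go to S8 and to C1. C1 is a methylene carbon as well: it bears two hydrogens, one of them named H1, and its remaining bond goes to a pentafluoroethyl group. That group has two fluorines on the carbon bonded to C1 and three on the terminal carbon. C4 bears no fluorine, and neither does C1.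

Five atoms carry the change: C1, C4, S8, O7 and H1. Two bonds break and one forms. H1-C1 breaks, and C4-S8 breaks. H1-O7 is the new bond. C1-C4, drawn single on the left, rises to a double bond. The right side therefore holds two molecules. In `C[S:8][OH:7]`, O7 now bears the former H1 and is drawn singly bonded to S8, which keeps its methyl group. In `[CH2:4]=[CH:1]C(F)(F)C(F)(F)F`, C1 now bears one hydrogen and the pentafluoroethyl group, and C4 is a terminal carbon with two hydrogens.

Counted from the reactant at its lowest located minimum; in this class one molecule passes through the saddle point; all at B3LYP-D3(BJ)/def2-SVP in the gas phase, the geometries and harmonic frequencies too. Added here is the change in zero-point energy, the energy that a molecule's vibrations keep even at absolute zero. 21.8 kcal/mol in electronic energy, 17.7 kcal/mol with zero-point energy: a correction of -4.1 kcal/mol. 66 reactions of the class are counted: their median correction is -4.0 kcal/mol, and four of five run from -4.3 kcal/mol to -3.6 kcal/mol. Among these reactions a correction of -4.0 kcal/mol brought the electronic barrier to the one with zero-point energy, within a margin of 0.4 kcal/mol, in at least four cases in five. Here: 17.8 kcal/mol with the median correction, 17.7 kcal/mol by the calculation: 0.1 kcal/mol apart, inside the margin. Oxidised sulfur needs a larger basis than def2-SVP. With the geometries unchanged, a better level, ωB97M-V/def2-TZVP, gives this step an electronic barrier of 32.7 kcal/mol.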